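We start with what the forecaster has on the board and what it lacks. It has no number from any calculation and no energy; it has the structures and the list of changing bonds: `CCNC(=O)Cc1nc(-c2[c:3]([O-:9])c(C)c(cn2)C#N)sc1C.C[CH2:7][Br:2]>>C[CH2:7][O:9][c:3]1c(C)c(C#N)cnc1-c1sc(c(CC(=O)NCC)n1)C.[Br-:2]`

Let us read the drawing together. In the substrate, O9 is bonded to C3 of a pyridine ring and bears the formal negative charge. The same ring carries a cyano group, a methyl group and a thiazole. C7 is the methylene carbon of the bromoethane, bonded to Br2. O9-C7 forms and C7-Br2 breaks. The drawing shows a substitution of halide by an aryloxide.

Now we retell the reasoning on the barrier. The forecaster expected this oxygen to be a poor nucleophile for an anion. It reasoned that the charge would spread into a ring depleted by the ring nitrogen, the cyano group and the thiazole. The forecaster assumed that ion-dipole attraction would offset much of the cost of displacement. It expected the electronic transition state to lie above the separated species. The forecaster argued that joining two molecules into one would add a cost in free energy. It concluded that the free-energy barrier would combine those two terms.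

Then come the two lengths. The forecaster reasoned that a weak nucleophile and a moderate driving force should leave C7-Br2 stretched beyond its usual length. It expected O9-C7 to stand well beyond a normal ether bond.

With that on the board, we turn to the calculation. Geometries and energies were produced by OrbMol v2, a neural network potential. For all that comes, we keep to the setting: gas-phase free energy (1 atm, 298 K, low modes treated after Grimme), with barriers counted from the separated molecules, unless noted.

The step as drawn has a reaction energy that comes to 14.4 kcal/mol between the separate, relaxed molecules of the two sides. At this level, and counted that way, the step is uphill, so the forecaster's guess of a moderate driving force did not hold. How high is the saddle point? We find a barrier of 19.7 kcal/mol. The blind guess of 17.0 kcal/mol for the barrier turned out 2.7 kcal/mol too low. The path was traced from one starting conformer.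

Let us look at that saddle point atom by atom. For the three atoms O9, C7 and Br2, the computed structure has an angle O9-C7-Br2 of 160° at the transition state. Charges and Wiberg bond orders are those of GFN2-xTB. We write up an O9-C7 bond order of 0.29 at the saddle point, a C7-Br2 bond order of 0.51 and a C3-O9 bond order of 1.37. As for the two reacting molecules, the substrate has given up charge at the saddle point, and the bromoethane has taken up charge at the saddle point.

Now the bond to bromine. Here we put up C7-Br2 at 1.99 Å in the path's first minimum, and then C7-Br2 at 2.49 Å in the transition structure. The forecast of 2.39 Å for C7-Br2 ended up 0.10 Å too short.

What of the bond to oxygen? On the board go O9-C7 at 1.46 Å at the product end of the path, and then O9-C7 at 2.06 Å in the transition structure. The forecast of 2.00 Å for O9-C7 proved 0.06 Å too short. The potential was built to copy ωB97M-V with def2-TZVPD. In a polar solvent, which stabilises the halide ion, such an alkylation as a rule runs downhill; the uphill reaction energy holds for the gas phase.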